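The reactant `COc1ccc([C:7]2=[C:5](C)[CH2:6]C[CH2:3]2)cc1` is a ring of five carbons holding one double bond. C7 carries a methoxyphenyl group and C5 a methyl group, and these two atoms share the double bond. C6 stands next to C5, C3 stands next to C7, and a methylene group links C6 to C3. Both C6 and C3 carry hydrogens and no other group.

Which bonds change when these atoms react? The step as drawn is `COc1ccc([C:7]2=[C:5](C)[CH2:6]C[CH2:3]2)cc1>>COc1ccc([C:7]2=[CH:3]C[CH:6]=[C:5]2C)cc1.[H][H]`. The step drawn here, read from left to right, is a loss of dihydrogen from a five-membered ring (a 1,4-elimination across the ring). Two carbon-hydrogen bonds break, H6-C6 and C3-H3, and H6-H3 forms between the two departing hydrogens. In the drawn product, C6-C5 rises to a double bond, C7-C3 rises to a double bond, and C5-C7 drops to a single bond.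

At which level was the path located? The saddle point and the minima on both sides were optimised at B3LYP-D3(BJ)/def2-SVP, and each other level is a single point on those structures. Two questions stay open. How far does each of the other levels shift the barrier away from the figure of the geometry's own level? And what height and what reaction energy does each level then assign?

The shifts come first, and one convention governs the energies of this step. The setting, unless another is named: electronic energy, B3LYP-D3(BJ)/def2-SVP, the gas phase, with a barrier measured from the reactant at its lowest located minimum.

Take B3LYP-D3(BJ)/6-31G(d), which keeps the functional of the geometry's level and has another basis set. In electronic energy in the gas phase, the change from B3LYP-D3(BJ)/def2-SVP to B3LYP-D3(BJ)/6-31G(d)//B3LYP-D3(BJ)/def2-SVP raises the barrier, counted from the reactant at its lowest located minimum, by 2.7 kcal/mol.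

Two levels remain, each with another functional and another basis set. In electronic energy in the gas phase, the change from B3LYP-D3(BJ)/def2-SVP to ωB97M-V/def2-TZVP//B3LYP-D3(BJ)/def2-SVP raises the barrier, counted from the reactant at its lowest located minimum, by 3.7 kcal/mol. For the remaining level, in electronic energy in the gas phase, the change from B3LYP-D3(BJ)/def2-SVP to ωB97X-D/6-311+G(d,p)//B3LYP-D3(BJ)/def2-SVP raises the barrier, counted from the reactant at its lowest located minimum, by 5.7 kcal/mol.

What height does each level then assign to the saddle point? With the saddle point and the minima on both sides kept as optimised at B3LYP-D3(BJ)/def2-SVP, the barrier in electronic energy above the reactant at its lowest located minimum in the gas phase comes to 60.9 kcal/mol at B3LYP-D3(BJ)/def2-SVP, 63.6 kcal/mol at B3LYP-D3(BJ)/6-31G(d), 64.6 kcal/mol at ωB97M-V/def2-TZVP and 66.6 kcal/mol at ωB97X-D/6-311+G(d,p).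

With the reactant on one side and `COc1ccc(C2=CCC=C2C)cc1` and `[H][H]` on the other, what energy lies between the two sides? The optimised minima carry a 33.3 kcal/mol reaction energy at B3LYP-D3(BJ)/def2-SVP in the gas phase, in electronic energy, between the separate, relaxed molecules of the two sides. Single points on those minima give a 33.9 kcal/mol reaction energy at B3LYP-D3(BJ)/6-31G(d)//B3LYP-D3(BJ)/def2-SVP in the gas phase, in electronic energy, between the separate, relaxed molecules of the two sides. The third level in the same order comes to a 33.1 kcal/mol reaction energy at ωB97M-V/def2-TZVP//B3LYP-D3(BJ)/def2-SVP in the gas phase, in electronic energy, between the separate, relaxed molecules of the two sides. The fourth comes to a 35.1 kcal/mol reaction energy at ωB97X-D/6-311+G(d,p)//B3LYP-D3(BJ)/def2-SVP in the gas phase, in electronic energy, between the separate, relaxed molecules of the two sides.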